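I start with the drawing. The acetyl member is drawn as `C/[N+:6]([CH2-:7])=[CH:5]/[C:4](C)=O.CS[C:8]#[CH:9]>>CS[C:8]1=[CH:9][C@@H:5]([C:4](C)=O)[N:6](C)[CH2:7]1`. C5 carries the acetyl group and a hydrogen. N6 sits next to it and carries a methyl group. C7 is a methylene end on the other side of N6. On the alkyne, C8 bears the methylthio group and C9 bears a hydrogen. The vinyl member starts from `C=C/[CH:5]=[N+:6](\[CH2-:7])C` and meets the same alkyne, `[CH:9]#[C:8]SC`. Two bonds form in each: C5-C9 and C7-C8. A ring of five atoms closes, with N6 in it.

One thing differs: the group on C5. I note where it sits. It stands directly on an atom that gains a bond. So the change touches the reacting atoms themselves.

What would one expect from the structures? The forecaster reasoned that sulfur would push density onto C9. It reasoned that the alkyne would donate into the dipole at C5. The forecaster argued that the group leaving C5 more electron-poor should speed the reaction. It thought acetyl would pull density from C5 and lower the accepting orbital substantially. It thought vinyl would lower that orbital only mildly. It thought acetyl would also temper the dipole as a nucleophile and blunt part of that advantage. The forecaster concluded that the acetyl member would have the lower barrier. The forecaster guessed a figure for the gap as well.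

Here the level is ωB97M-V/def2-TZVP//B3LYP-D3(BJ)/def2-SVP in the gas phase, energies are told in electronic energy and a barrier is measured from the separated molecules, save where something else is named. Barriers first. The blind forecast that the acetyl member would have the lower barrier does not hold: the barrier in electronic energy above the separated molecules at ωB97M-V/def2-TZVP//B3LYP-D3(BJ)/def2-SVP in the gas phase for the acetyl member, 3.1 kcal/mol, is higher than that for the vinyl member, -2.1 kcal/mol. Between the two members, the barrier in electronic energy above the separated molecules at ωB97M-V/def2-TZVP//B3LYP-D3(BJ)/def2-SVP in the gas phase of the vinyl member lies 5.2 kcal/mol below that of the acetyl member. The blind forecast of 2.0 kcal/mol for the gap by which the acetyl member would lie below the other, both barriers taken in electronic energy above the separated molecules at ωB97M-V/def2-TZVP//B3LYP-D3(BJ)/def2-SVP in the gas phase, came out 7.2 kcal/mol too large.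

I turn to the transition states. The bond orders are of Wiberg's kind, in the IAO basis, at B3LYP-D3(BJ)/def2-SVP. The acetyl transition state is s-cis. The bond I ask about is C5-C9, on the atom with the changed group. Its partner is C7-C8, at the methylene end. I take the acetyl member. C7-C8 and C5-C9 are about equally far along at the transition state of the acetyl member. I take the vinyl member. At the transition state of the vinyl member, C7-C8 and C5-C9 are about equally far along.

Now each bond's share of its change, member against member. The two members are about the same in the mean share of their change in bond order that the two forming bonds have made, the share of its change in bond order that C5-C9 has made, the share of its change in bond order that C7-C8 has made and the synchronicity, all at the transition state. Where on the path does the saddle point sit? The transition state is early in both members.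

And the far end of the step? The reaction energy in electronic energy between the separate, relaxed molecules of the two sides at ωB97M-V/def2-TZVP//B3LYP-D3(BJ)/def2-SVP in the gas phase for the acetyl member, -73.9 kcal/mol, is higher than that for the vinyl member, -84.7 kcal/mol. I take one last look at the barriers, with the method that made the geometries. The barrier in electronic energy above the separated molecules at B3LYP-D3(BJ)/def2-SVP in the gas phase for the acetyl member, 0.1 kcal/mol, is higher than that for the vinyl member, -4.0 kcal/mol.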